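The benzyl member: `C[C:9](C)=[N+:1](Cc1ccccc1)[BH3-:5]>>C[CH:9](C)[N:1](Cc1ccccc1)[BH2:5]`. The 1,3-dioxolan-2-yl member: `C[C:9](C)=[N+:1](C1OCCO1)[BH3-:5]>>C[CH:9](C)[N:1](C1OCCO1)[BH2:5]`. Taken from left to right as drawn, the one reaction is a hydride shift from boron to carbon in the Lewis adduct of a borane and an imine and so is the other.

A single group separates the two structures: N1 bears benzyl in the benzyl member and 1,3-dioxolan-2-yl in the 1,3-dioxolan-2-yl member. The left-hand side of each reaction is one molecule with a formal positive charge on N1, a formal negative charge on B5, three hydrogens on B5, H5 among them, and a double bond between C9 and N1. The right-hand side is again one molecule, now with no formal charges, two hydrogens on B5, and the former H5 on C9. In both reactions H5-C9 forms, B5-H5 breaks, and C9-N1 drops to a single bond. On each side the changed group stands on N1, an atom whose bonds change. In the benzyl group, a methylene carbon bonded to N1 carries the phenyl ring. The 1,3-dioxolan-2-yl group is a five-membered ring with two oxygens. Its carbon between those oxygens is the atom bonded to N1. The phenyl ring and the two oxygens each stand one bond beyond the carbon attached to the nitrogen.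

The reaction energies compared are electronic ones, for the gas phase; reactants and products keep the structures optimised at B3LYP-D3(BJ)/def2-SVP, at whichever level their energy is computed; either member's reaction energy is a difference between the reactant and the product, each at its lowest located minimum: right-hand side less left-hand side; a difference of 1.0 kcal/mol or less is too close to call; above that, the lower reaction energy is the more negative or less positive one. At M06-2X/def2-TZVP, -24.0 kcal/mol is computed as the reaction energy of the benzyl member, -30.1 kcal/mol as that of the 1,3-dioxolan-2-yl member; the difference comes to 6.1 kcal/mol, and the lower value belongs to the 1,3-dioxolan-2-yl member. The benzyl member's reaction energy at ωB97M-V/def2-TZVP amounts to -23.2 kcal/mol, the 1,3-dioxolan-2-yl member's to -29.6 kcal/mol; the two differ by 6.4 kcal/mol, with the 1,3-dioxolan-2-yl member the lower. The difference, the 1,3-dioxolan-2-yl member's reaction energy less the benzyl member's, is what a formal exchange would cost or give: the 1,3-dioxolan-2-yl member's reaction forwards together with the benzyl member's backwards. On going from M06-2X/def2-TZVP to ωB97M-V/def2-TZVP the reaction energy of the benzyl member shifts by +0.8 kcal/mol, the one of the 1,3-dioxolan-2-yl member by +0.5 kcal/mol; the difference was -6.1 kcal/mol and becomes -6.4 kcal/mol: a change of 0.3 kcal/mol. The count for this class covers 115 pairs built from 80 reactions: a reaction energy shifts by 0.6 kcal/mol in the median, a difference by 0.2 kcal/mol (sizes only); eight in ten differences change by 0.4 kcal/mol at most; a lower member is named at M06-2X/def2-TZVP in 82 pairs; at ωB97M-V/def2-TZVP that member stays lower in 78, gives way in none, and the call is too close in 4; this pair was itself counted. If the pair is a new one of this class, take the difference as it stands at M06-2X/def2-TZVP and use that value at ωB97M-V/def2-TZVP: eight pairs out of ten stay within 0.4 kcal/mol; in 78 of the 82 ranked pairs the lower member stays the same; for a single reaction energy the median shift is 0.6 kcal/mol, two times the difference's 0.2 kcal/mol or more; what is measured is the change of level, not the error of either level. This pair: a change of 0.3 kcal/mol in the difference, within the 0.4 kcal/mol that covers eight pairs in ten; and the 1,3-dioxolan-2-yl member keeps the lower reaction energy from M06-2X/def2-TZVP to ωB97M-V/def2-TZVP.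

How often such an estimate holds was counted on some computed cases of the class; for further cases it may hold less often.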